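Look at the drawing before any numbers: `N#Cc1ccc([N:6]=[N+:8]=[N-:5])cc1.FC(F)C[C:3]#[CH:2]>>N#Cc1ccc(-[n:6]2[n:8][n:5][cH:2][c:3]2CC(F)F)cc1`. The azide `N#Cc1ccc([N:6]=[N+:8]=[N-:5])cc1` carries a benzene ring on N6, with a cyano group para to that nitrogen, and this half serves both reactions. The alkyne `[CH:2]#[C:3]CC(F)F` has a hydrogen on C2 and a methylene on C3, and that methylene holds a difluoromethyl group. The second reaction uses `C#CCOC(F)(F)F` in its place, where the methylene holds a trifluoromethoxy group: `N#Cc1ccc([N:6]=[N+:8]=[N-:5])cc1.FC(F)(F)OC[C:3]#[CH:2]>>N#Cc1ccc(-[n:6]2[n:8][n:5][cH:2][c:3]2COC(F)(F)F)cc1`. In both reactions N6-C3 forms and N5-C2 forms, with N6 closing on the internal alkyne carbon and N5 on the terminal one. The product is a five-membered triazole ring with the aryl group and the side chain on neighbouring ring positions. The one change stands on the methylene next to C3. Neither C3 nor C2 holds the varied group directly. A chemist choosing between these two alkynes has one plain question: how high is the barrier for each?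

From the structures alone, the forecaster reasoned that neither group conjugates with the triple bond, and that each would act only inductively through one saturated carbon. It expected the oxygen on the methylene to make the trifluoromethoxy group the somewhat stronger withdrawer. The forecaster argued that the electron-poor aryl azide would blunt any gain from a poorer alkyne. It also thought that an effect passed through a methylene would be weak. The forecaster concluded that the two barriers would be the same, with a very small gap between them.

Here the level is ωB97M-V/def2-TZVP//B3LYP-D3(BJ)/def2-SVP in the gas phase, energies are told in electronic energy and a barrier is measured from the separated molecules, save where something else is named. The blind forecast that the two barriers would come out about the same does not hold: the barrier in electronic energy above the separated molecules at ωB97M-V/def2-TZVP//B3LYP-D3(BJ)/def2-SVP in the gas phase for the difluoromethyl member, 19.8 kcal/mol, is higher than that for the trifluoromethoxy member, 18.3 kcal/mol. On the size of the gap, the blind forecast of 0.4 kcal/mol for the gap between the two barriers in electronic energy above the separated molecules at ωB97M-V/def2-TZVP//B3LYP-D3(BJ)/def2-SVP in the gas phase came out 1.1 kcal/mol too small. Put as one number, the barrier in electronic energy above the separated molecules at ωB97M-V/def2-TZVP//B3LYP-D3(BJ)/def2-SVP in the gas phase of the difluoromethyl member lies 1.5 kcal/mol above that of the trifluoromethoxy member.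

Next come the transition states themselves. By bond order is meant the Wiberg bond order in the IAO basis, by charge the IAO charge, at B3LYP-D3(BJ)/def2-SVP. The varied group stands next to C3, and the bond to ask about is N6-C3, with N5-C2 beside it. In the optimised structures, N5-C2 at the transition state of the difluoromethyl member, 2.08 Å, is shorter than N6-C3, 2.27 Å. Turning to the trifluoromethoxy member, N6-C3 at the transition state of the trifluoromethoxy member, 2.26 Å, is longer than N5-C2, 2.08 Å. The two members are about the same in the N6-C3 distance, the N5-C2 distance, the charge on N6 and the charge on N5, all at the transition state. The transition state is early in both members.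

That leaves the two alkyne carbons. At the terminal carbon, the charge on C2 at the transition state of the trifluoromethoxy member, -0.18 e, is more positive than that at the transition state of the difluoromethyl member, -0.21 e. The internal carbon carries a charge of 0.00 e on C3 at the transition state of the difluoromethyl member, beside a charge of -0.02 e on C3 at the transition state of the trifluoromethoxy member.

At the end of the step stands the triazole, and the reaction energy in electronic energy between the separate, relaxed molecules of the two sides at ωB97M-V/def2-TZVP//B3LYP-D3(BJ)/def2-SVP in the gas phase for the difluoromethyl member, -69.8 kcal/mol, is higher than that for the trifluoromethoxy member, -71.9 kcal/mol. A second pair of barriers closes the comparison: the barrier in electronic energy above the separated molecules at B3LYP-D3(BJ)/def2-SVP in the gas phase for the difluoromethyl member, 13.7 kcal/mol, is higher than that for the trifluoromethoxy member, 11.3 kcal/mol.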